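`C[B:5](C)[C@H:8]1[CH:2]=[CH:3][CH:4]=[C:7]1c1cccc(Cl)c1>>C[B:5](C)[C@@H:2]1[CH:8]=[C:7](c2cccc(Cl)c2)[CH:4]=[CH:3]1`

`C[B:5](C)[C@H:8]1[CH:2]=[CH:3][CH:4]=[C:7]1Br>>C[B:5](C)[C@@H:2]1[CH:8]=[C:7](Br)[CH:4]=[CH:3]1`

One class holds both reactions shown: taken from left to right as drawn, either one is a [1,5]-sigmatropic shift of a boryl group around a cyclopentadiene ring.

Both reactions keep the same frame: a five-membered carbon ring with a dimethylboryl group on it. Each has one molecule on the left-hand side and one isomer of it on the right-hand side. On the left-hand side, C8 is the saturated ring carbon, with the boron atom B5 and one hydrogen on it. On the right-hand side, C2 is the saturated ring carbon and carries B5 and one hydrogen, while C8 has become a doubly bonded ring carbon. In both members B5-C2 forms and B5-C8 breaks. C8-C7 and C3-C4 rise to double bonds, and C2-C3 and C4-C7 drop to single bonds.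

The one group that is changed stands on C7: the 3-chlorophenyl member has a 3-chlorophenyl ring there, the bromo member a bromine atom. C7 is an atom of C8-C7 and of C4-C7, so on both sides the group stands on an atom whose ring bonds change. On the left-hand side, C7 is next to C8, the carbon that bears boron. On the right-hand side, C7 is next to C8, which has lost boron, and C2, the carbon that bears boron, lies two bonds away through C8.

A difference of 1.0 kcal/mol or less is too close to call; above that, the lower reaction energy is the more negative or less positive one; right-hand side less left-hand side, taken between the reactant and the product, each at its lowest located minimum: that is either member's reaction energy; what is compared throughout is the electronic reaction energy at B3LYP-D3(BJ)/def2-SVP; the four numbers rest on the structures optimised in the gas phase.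

Taken in the gas phase, the reaction energy is 2.6 kcal/mol in the 3-chlorophenyl member's case and 1.3 kcal/mol in the bromo member's: a difference of 1.3 kcal/mol, and the bromo member lies lower.

In a conductor-like polarizable continuum model of toluene the 3-chlorophenyl member shows a reaction energy of 2.7 kcal/mol, the bromo member one of 1.2 kcal/mol; the bromo member's reaction energy is the lower of the two, by 1.5 kcal/mol.

The difference, the bromo member's reaction energy less the 3-chlorophenyl member's, is what a formal exchange would cost or give: the bromo member's reaction forwards together with the 3-chlorophenyl member's backwards.

The shifts from the gas phase to the conductor-like model of toluene are +0.1 kcal/mol (the 3-chlorophenyl member) and -0.1 kcal/mol (the bromo member): the difference goes from -1.3 kcal/mol to -1.5 kcal/mol, a change of 0.2 kcal/mol.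

For this class the count runs over 65 pairs, which draw on 50 reactions: this change of medium shifts a reaction energy by 0.1 kcal/mol and the difference within a pair by 0.2 kcal/mol, median sizes; in eight pairs out of ten the difference changes by at most 0.4 kcal/mol; 47 pairs can be ranked in the gas phase, and in the conductor-like model of toluene the ranking is unchanged in 46, reversed in none and lost, as too close, in 1; this pair is part of that count.

On a further pair from this class, the difference in the gas phase serves as the estimate in the conductor-like model of toluene, to within 0.4 kcal/mol eight times out of ten; the ranking is kept in 46 of 47 ranked pairs; for a single reaction energy the median shift, 0.1 kcal/mol, is not above the 0.2 kcal/mol by which a difference changes; the counts compare one setting with the other and give no verdict on the continuum model.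

This pair's own difference changes by 0.2 kcal/mol between the two settings, within the rule's 0.4 kcal/mol; and the bromo member keeps the lower reaction energy from the gas phase to the conductor-like model of toluene.

How often such an estimate holds was counted on some computed cases of the class; for further cases it may hold less often.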